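Which bonds change in `FC(F)(F)c1cccc(S[C:6]([O:4][CH2:1][CH:3]=[CH2:5])=[S:2])c1>>FC(F)(F)c1cccc(S[C:6](=[O:4])[S:2][CH2:5][CH:3]=[CH2:1])c1`, and what can you tell me about its barrier?

S2-C5 has to be made and O4-C1 has to be broken. The step drawn here, read from left to right, is a concerted [3,3] rearrangement of an O-allylic thiono compound to the S-allylic thiolo compound. Let us take the reactant slowly. C6 is the carbon of a dithiocarbonate group: it carries S2 by a double bond, O4 by a single bond, and an unlabelled sulfur by a single bond. That unlabelled sulfur joins C6 to a benzene ring, and the ring bears the trifluoromethyl group meta to it. O4 carries the allyl chain: C1 is a methylene bonded to O4, C3 is a methine, and C5 is the terminal methylene, joined to C3 by a double bond. In the reactant, S2 is bonded to C6 alone. At the saddle point the reacting atoms form a ring of six atoms, a chair. In the product, S2 bears the allyl chain through the new S2-C5 bond, and S2-C6 drops to a single bond. C6-O4 rises to a double bond, and C6 is now a carbonyl carbon bearing two sulfur atoms. C1-C3 rises to a double bond, C3-C5 drops to a single bond, and C1 is now the terminal methylene.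

Gas phase, electronic energies, barriers from the reactant at its lowest located minimum; the geometries come from B3LYP-D3(BJ)/def2-SVP. 29.9 kcal/mol at M06-2X/def2-TZVP, 29.3 kcal/mol at ωB97M-V/def2-TZVP: this step's barrier moves by -0.6 kcal/mol between the two. The class's own record, 201 steps computed alike: a median move of -1.1 kcal/mol, eight of ten from -1.5 kcal/mol to -0.6 kcal/mol: this step lies at the upper edge of that span. The barrier at ωB97M-V/def2-TZVP of a next step computed alike is estimated by its barrier at M06-2X/def2-TZVP with the class's median added, give or take 0.5 kcal/mol: of the steps counted, eight of ten or more bear that out. This step's own two misses: 0.6 kcal/mol with nothing added, 0.5 kcal/mol with the median added (28.8 kcal/mol against 29.3 kcal/mol); the second is within the allowance. This step belongs to the 201 steps counted.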